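Which atoms change partners in `C[CH2:2][C@H:5](C(F)(F)F)[O:3][C:9](C)=[O:6]>>C/[CH:2]=[CH:5]/C(F)(F)F.C[C:9](=[O:3])[OH:6]`?

Look first at the reacting atoms as drawn. C5 carries a trifluoromethyl group, one hydrogen and the ester oxygen O3. Its neighbour C2 carries a methyl group and two hydrogens, one of them H2. O3 is bonded to C9, the carbonyl carbon, which bears a methyl group and the double-bonded O6.

The step drawn here, read from left to right, is an ester pyrolysis (syn elimination of an acid from a carboxylic or carbonic ester).

The left side is one molecule, an acetate ester. The right side has two: acetic acid, and an alkene with a methyl group on C2 and a trifluoromethyl group on C5, trans across the double bond as drawn. Two bonds break, C5-O3 and C2-H2, and one forms: H2 passes to O6, giving the new bond H2-O6. C2-C5 rises to a double bond. O3-C9 also rises to a double bond, and C9-O6 drops to a single bond. In the acid, O3 is the carbonyl oxygen and O6 the hydroxyl oxygen. At the transition state the reacting atoms form a ring of six atoms: C2, H2, O6, C9, O3 and C5.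

Both levels are run on one set of geometries, from B3LYP-D3(BJ)/def2-SVP; the energies are electronic, in the gas phase; a reaction energy is the difference between the separate, relaxed molecules of the two sides.

At B3LYP-D3(BJ)/def2-SVP this step's reaction energy is 19.5 kcal/mol; at ωB97M-V/def2-TZVP it is 16.4 kcal/mol, a shift of -3.1 kcal/mol.

In this class, with 220 steps counted, the median shift is -2.0 kcal/mol and eight of ten fall between -3.3 kcal/mol and -0.9 kcal/mol; this step, one of those counted, lies inside that span.

For a further step of this class, the reaction energy at ωB97M-V/def2-TZVP is estimated as the one at B3LYP-D3(BJ)/def2-SVP less 2.0 kcal/mol, allowing 1.3 kcal/mol, as far as that span reaches from the median; such a margin covers the move from one level to the other and says nothing of the error left at the second.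

Applied to this step, the rule turns 19.5 kcal/mol into 17.5 kcal/mol (less 2.0 kcal/mol); at ωB97M-V/def2-TZVP the calculation gives 16.4 kcal/mol; the difference, 1.1 kcal/mol, is inside the margin.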